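`CC(C)/[CH:5]=[S+:4]/[O-:1].C[C:2](C(F)(F)F)=[CH2:9]`

I start with what stays put. Both reactions use the same partner, `CC(C)/[CH:5]=[S+:4]/[O-:1]`, with an isopropyl group on C5. In both, the alkene has a methylene end, C9, and a methyl group on C2. Here is the trifluoromethyl member: `CC(C)/[CH:5]=[S+:4]/[O-:1].C[C:2](C(F)(F)F)=[CH2:9]>>CC(C)[C@@H:5]1[S:4][O:1][C@@:2](C)(C(F)(F)F)[CH2:9]1`. And here is the methoxy member: `CC(C)/[CH:5]=[S+:4]/[O-:1].CO[C:2](C)=[CH2:9]>>CO[C@:2]1(C)[O:1][S:4][C@@H:5](C(C)C)[CH2:9]1`. Two bonds form in each: C5-C9 and O1-C2. C9-C2 drops to a single bond, and C5-S4 drops to a single bond. The product is a five-membered ring with sulfur and oxygen next to each other.

One thing differs: the second group on C2. C2 gains a bond in this step. The change therefore sits directly on a reacting atom.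

I have two questions. What happens to the barrier? What happens at each transition state?

I take the barrier now. For the energies, energies are given in electronic energy at ωB97M-V/def2-TZVP//B3LYP-D3(BJ)/def2-SVP in the gas phase and a barrier is counted from the separated molecules, unless something else is named. Each member's transition state is the endo one; the exo paths are not compared here. Endo and exo go by the alkene's methyl group here, and not by its trifluoromethyl or ether group. In the calculation, from the methoxy member to the trifluoromethyl member the barrier in electronic energy above the separated molecules at ωB97M-V/def2-TZVP//B3LYP-D3(BJ)/def2-SVP in the gas phase goes up by 1.1 kcal/mol, from 17.0 kcal/mol to 18.1 kcal/mol.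

Now I go to the transition states. By bond order is meant the Wiberg bond order in the IAO basis, by charge the IAO charge, at B3LYP-D3(BJ)/def2-SVP. The group stands on C2. The bond to ask about is O1-C2. Where does it stand against C5-C9 in the methoxy member? At the transition state of the methoxy member, O1-C2 is less advanced than C5-C9.

How far have the forming bonds come in each member? The transition state is early in both members. For the numbers, on average the two forming bonds stand at 28% of their change in bond order at the transition state of the methoxy member, and on average the two forming bonds stand at 33% of their change in bond order at the transition state of the trifluoromethyl member.

How evenly do the two bonds change? The synchronicity at the transition state of the methoxy member, 0.55, is smaller than that at the transition state of the trifluoromethyl member, 0.82.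

Where does the step end? The reaction energy in electronic energy between the separate, relaxed molecules of the two sides at ωB97M-V/def2-TZVP//B3LYP-D3(BJ)/def2-SVP in the gas phase for the methoxy member, -39.8 kcal/mol, is lower than that for the trifluoromethyl member, -37.8 kcal/mol.

Next I read the charges, atom by atom. I begin at the carbon that carries the group: the charge on C2 at the transition state of the methoxy member, 0.28 e, is more positive than that at the transition state of the trifluoromethyl member, 0.03 e. O1 is the atom that binds C2: the charge on O1 at the transition state of the methoxy member, -0.83 e, is more negative than that at the transition state of the trifluoromethyl member, -0.72 e. I cross to the other new bond and take C5: the charge on C5 at the transition state of the methoxy member, -0.26 e, and that at the transition state of the trifluoromethyl member, -0.26 e, are about the same. That leaves its partner, C9: the charge on C9 at the transition state of the methoxy member, -0.34 e, is more negative than that at the transition state of the trifluoromethyl member, -0.30 e.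

Does the charge on C9 at the transition state go along with the barrier here?

In this pair the lower barrier in electronic energy above the separated molecules at ωB97M-V/def2-TZVP//B3LYP-D3(BJ)/def2-SVP in the gas phase goes with the more negative charge on C9 at the transition state.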